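Here is the step on the board, labels and all: `CO[C:5](=O)[C@@:7]1(C)[CH:9]=[CH:2][C:3](c2ccc(Cl)cc2)=[CH:4]1>>CO[C:5](=O)[C@@H:9]1[C:7](C)=[CH:4][C:3](c2ccc(Cl)cc2)=[CH:2]1`.

The forecaster reasoned that the identity of the migrating group would matter most. Let us read the drawing with that thought beside it. The reactant holds a ring of five carbons. C7 is its quaternary carbon: it bears a methyl group and the ester group, whose carbonyl carbon is C5. The ring neighbours of C7 are C9 and C4. C9 is double-bonded to C2, C3 is double-bonded to C4, and C3 carries the para-chlorophenyl group. In the product, C5 is bonded to C9, which keeps its hydrogen, and C7 keeps the methyl group. So C5-C7 breaks and C5-C9 forms. C7-C4 and C2-C3 each rise to a double bond, while C9-C2 and C3-C4 each drop to a single bond.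

The step drawn here, read from left to right, is a [1,5]-sigmatropic shift of an acyl group around a cyclopentadiene ring.

The forecaster expected a plain alkyl group to have a hard passage here, with its bonding electrons held in a purely sigma fashion. The forecaster reasoned that a carbonyl carbon could use its empty pi-type orbital with the ring during the shift, and that this would lower the barrier. The para-chlorophenyl group on C3 should offer some extra delocalisation at the transition state. The methyl group on C7 should add a small push as well. From these helps the forecaster inferred a figure for the barrier.

The forecaster expected both partial bonds to be long for a carbon bridging two ring carbons. The forecaster also expected the step to run downhill. A downhill step should place the transition state toward the reactant side, with C5-C7 shorter than C5-C9. The forecaster concluded that the geometry would be early rather than central.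

Now we turn to the calculation and take one question at a time, beginning at the migrating carbon, where the two drawn bond changes meet.

On the side of the bond that breaks, the optimised structures give C5-C7 measuring 1.53 Å at the reactant end of the path and then C5-C7 measuring 1.91 Å at the transition state. The forecast of 2.10 Å for C5-C7 is 0.19 Å longer than the calculated value.

Now the new bond, which we read from the other end of the path: the calculation has C5-C9 measuring 1.52 Å at the product end of the path and then C5-C9 measuring 1.90 Å at the transition state. The forecast of 2.28 Å for C5-C9 is 0.38 Å longer than the calculated value. C5-C9 at the transition state, 1.90 Å, and C5-C7, 1.91 Å, are about the same.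

Lengths are one view of the saddle point, and bonding is another. For the bonding, charges are IAO charges and bond orders are Wiberg bond orders in the IAO basis, at B3LYP-D3(BJ)/def2-SVP. We start around the ring, with the two bonds on their way to double bonds. There the saddle point has C7-C4 with a bond order of 1.33 at the transition state and C2-C3 with a bond order of 1.37. The pair on its way to single bonds shows C9-C2 with a bond order of 1.37 and C3-C4 with a bond order of 1.40.

Back at the migrating carbon, the same structure carries C5-C9 with a bond order of 0.42 and C5-C7 with a bond order of 0.42. Set against the two ends of the path, C5-C9 has made 44% of its change in bond order, and C5-C7 has made 55% of its change in bond order. On average the two forming and breaking bonds stand at 49% of their change in bond order, with a synchronicity of 0.89 at the transition state. The blind forecast that the transition state would be early does not hold: the saddle point is central. Along the path the bonds change in one stage.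

While the board still has room, we add the charges on the three carbons at the centre of the shift. We note a charge of 0.52 e on C5 at the reactant end of the path, a charge of -0.01 e on C7 and a charge of -0.14 e on C9. On the same three atoms we then note a charge of 0.51 e on C5 at the transition state, a charge of 0.02 e on C7 and a charge of -0.15 e on C9.

What remains is the height of the saddle point, and what follows is electronic energy at ωB97M-V/def2-TZVP on geometries from B3LYP-D3(BJ)/def2-SVP in the gas phase wherever nothing else is named, with each barrier counted from the reactant at its lowest located minimum. Someone at the board asks about the surroundings of the molecule. The calculation tests a polar medium: going from the gas phase to the SMD (solvation model based on density) continuum model of acetonitrile at B3LYP-D3(BJ)/def2-SVP, in electronic energy, moves the barrier, counted from the reactant at its lowest located minimum, by 0.5 kcal/mol, which counts as about the same. It tests a second medium too: going from the gas phase to the SMD (solvation model based on density) continuum model of toluene at B3LYP-D3(BJ)/def2-SVP, in electronic energy, moves the barrier, counted from the reactant at its lowest located minimum, by 0.3 kcal/mol, which counts as about the same.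

The last question on the board is the choice of method. In the calculation, the barrier in electronic energy above the reactant at its lowest located minimum in the gas phase, always with the saddle point and the minima on both sides as optimised at B3LYP-D3(BJ)/def2-SVP, comes to 28.4 kcal/mol at B3LYP-D3(BJ)/def2-SVP, 28.6 kcal/mol at B3LYP-D3(BJ)/6-31G(d), 26.9 kcal/mol at PBE0-D3(BJ)/def2-SVP, 30.6 kcal/mol at ωB97X-D/6-311+G(d,p) and 30.8 kcal/mol at ωB97M-V/def2-TZVP. The blind forecast of 26.0 kcal/mol for the barrier in electronic energy above the reactant at its lowest located minimum at ωB97M-V/def2-TZVP//B3LYP-D3(BJ)/def2-SVP in the gas phase lies 4.8 kcal/mol under the calculated value.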